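Student: How far along its path does the saddle point of this step lie, and does the step go with its class in that?

Tutor: Let us begin with the groups on the reacting atoms, which can be read straight off the reaction as drawn: `C=C[C:1]#[N+:3][O-:7].COC(=O)[C:9]#[C:5]C(F)(F)F>>C=C[c:1]1[n:3][o:7][c:5](C(F)(F)F)[c:9]1C(=O)OC`. The step drawn here, read from left to right, is a 1,3-dipolar cycloaddition of a nitrile oxide to an alkyne.

The nitrile oxide is `C=C[C:1]#[N+:3][O-:7]`. Its reacting atoms form the chain C1, N3, O7, and two of them carry formal charges: N3 is positive and O7 is negative. C1 carries a vinyl group, and that is its only substituent. The carbon-carbon double bond of the vinyl group therefore stands right next to a reacting atom, and it is drawn unchanged on both sides of the arrow.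

The alkyne is `COC(=O)[C:9]#[C:5]C(F)(F)F`. Its triple bond runs between C9 and C5, and each of these two carbons has one substituent. C9 carries the methyl ester group, attached through its carbonyl carbon. C5 carries the trifluoromethyl group, with its three fluorines on the carbon next to C5. The two ends of the alkyne are thus different, and the labels say which end goes where: C1 meets C9, the ester end, and O7 meets C5, the trifluoromethyl end.

Now the bonds. Two bonds form, C1-C9 and O7-C5, and each of them joins one molecule to the other. None breaks as drawn. C1-N3 and C9-C5 are triple bonds on the left and ring bonds on the right. N3 and O7 stay joined to each other. At the saddle point, the reacting atoms form a ring of five atoms: C1, N3, O7, C5 and C9.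

The product is `C=C[c:1]1[n:3][o:7][c:5](C(F)(F)F)[c:9]1C(=O)OC`. It is one molecule with a ring of five atoms, and the formal charges of the left side are gone. Going round that ring, C1 with its vinyl group is bonded to N3 and to C9. C9 with its ester group stands between C1 and C5. C5 with its trifluoromethyl group is bonded to O7. Every substituent has stayed on the atom that carried it on the left.

Counted from the complex of the two partners, the energies are electronic, at B3LYP-D3(BJ)/def2-SVP in the gas phase; how far a bond has come is measured by the share made of its change in Wiberg bond order from end to end of the path. The barrier comes to 13.7 kcal/mol, the reaction energy to -78.0 kcal/mol. The saddle point has C1-C9 at 2.30 Å (bond order 0.23) and O7-C5 at 2.18 Å (bond order 0.23). The 118 steps of its class, computed alike, have a median of 18% for how far the two forming bonds have come at the saddle point, and eight of ten lie between 16% and 20%; here it is 19% on the mean: this step lies at the upper edge of that span. Cut in two at their median reaction energy, -76.2 kcal/mol, these steps part so: the more downhill half has its saddle points at a median of 17%, the other half at 19%: in this class the bonds have come less far at the saddle points of the more downhill steps; this step is of the more downhill half. The 87 classes computed alike, cut in three by their median reaction energies: in the most downhill third (-107.9 kcal/mol to -31.5 kcal/mol) the classes' saddle points lie at a median of 27%, in the middle third at 39%, in the third at the uphill end (-9.5 kcal/mol to +39.7 kcal/mol) at 51%; this step's class, at -76.2 kcal/mol, is of the first third; for related steps textbooks know this direction, the more downhill the earlier the saddle point, as the Hammond postulate.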